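Which bonds have to be made and broken in `C[CH:1]=[C:9]=O.C1COC([CH:4]=[O:2])O1>>C[C@@H:1]1[C:9](=O)[O:2][C@@H:4]1C1OCCO1`, and what stands at the reacting atoms? As drawn, from left to right, this step is a [2+2] cycloaddition of a ketene with a carbonyl compound to a beta-lactone. C1-C4 and C9-O2 are the two bonds to be made. C1-C4 joins the methyl-bearing carbon of the ketene to the carbonyl carbon of the aldehyde, and C9-O2 joins the central carbon of the ketene to the aldehyde oxygen. C1-C9, the carbon-carbon double bond of the ketene, drops to a single bond, and C4-O2, the carbonyl double bond of the aldehyde, drops to a single bond. On the left, C1 carries a methyl group and one hydrogen, and C9 is double-bonded to the terminal oxygen. In the aldehyde, C4 carries one hydrogen. Its remaining substituent is a five-membered ring of three carbons and two oxygens, attached through the carbon that stands between the two oxygens. On the right stands one molecule, a lactone with a four-membered ring. The members of that ring are C1, C9, O2 and C4. The product is drawn with a defined configuration at C1 and at C4. Both levels are run on one set of geometries, from B3LYP-D3(BJ)/def2-SVP; the energies are electronic, in the gas phase; reaction energies are differences between the separate, relaxed molecules of the two sides. At M06-2X/def2-TZVP this step's reaction energy is -37.0 kcal/mol; at ωB97M-V/def2-TZVP it is -38.5 kcal/mol, a shift of -1.5 kcal/mol. Within the class, over 383 counted steps, the same change of level shifts the reaction energy by -1.7 kcal/mol in the median, by -2.2 kcal/mol to -1.2 kcal/mol in eight of ten; among those counted, this step lies inside that span. With a further step of this class in hand, take 1.7 kcal/mol off the value at M06-2X/def2-TZVP, and the result estimates that step's reaction energy at ωB97M-V/def2-TZVP; 0.5 kcal/mol is the margin, that span's farthest reach from its median; such a margin covers the move from one level to the other and says nothing of the error left at the second. On this step: -37.0 kcal/mol less 1.7 kcal/mol gives -38.7 kcal/mol; the value computed at ωB97M-V/def2-TZVP is -38.5 kcal/mol; the difference, 0.2 kcal/mol, is inside the margin.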